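The reaction `C[C:8]([CH3:5])=[C:3](C)[N-:1][N+:6]#[C:10]c1c(F)c(F)c(F)c(F)c1F>>C[C:8](=[CH2:5])/[C:3](C)=[N:1]\[N:6]=[CH:10]\c1c(F)c(F)c(F)c(F)c1F` has one bond to make, H5-C10, and one bond to break, H5-C5. H5 starts on the methyl carbon C5, which is joined to C8. C8 carries a double bond to C3, C3 is joined to N1, N1 is joined to N6, and N6 is triply bonded to C10, which bears the pentafluorophenyl ring. N1 carries a formal negative charge and N6 a formal positive charge, and the product carries neither. The hydrogen thus passes from one end of a chain of six atoms to the other. The drawn bonds along that chain change as well: C5-C8 rises to a double bond, C8-C3 drops to a single bond, C3-N1 rises to a double bond, and the triple bond N6-C10 becomes a double bond. As drawn, from left to right, this step is a [1,6] shift of hydrogen from a methyl group, cis to the dipole on the far carbon of the vinyl group, to the nitrile carbon of an N-vinyl nitrile imine, giving an azine. This shift is one of two rival steps of this nitrile imine, and this calculation does not show it to beat the other, ring closure to a 4H-pyrazole.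

The saddle point and the minima on both sides were optimised at B3LYP-D3(BJ)/def2-SVP in the gas phase, and every other level named here is a single point on those geometries. How high is the barrier at each level, how far does each value differ from the one at the level of the geometries, and what reaction energy comes with it? Unless the sentence names something else, read every energy as electronic energy at B3LYP-D3(BJ)/def2-SVP in the gas phase and every barrier as measured from the reactant at its lowest located minimum.

The starting value for this hydrogen shift is a 24.8 kcal/mol barrier in electronic energy above the reactant at its lowest located minimum at B3LYP-D3(BJ)/def2-SVP in the gas phase. On the product side stands a reaction energy that comes to -19.5 kcal/mol in electronic energy between the reactant and the product, each at its lowest located minimum at B3LYP-D3(BJ)/def2-SVP in the gas phase.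

The next two levels share one basis set. The first of the pair yields a 26.0 kcal/mol barrier in electronic energy above the reactant at its lowest located minimum at B3LYP/6-31G(d)//B3LYP-D3(BJ)/def2-SVP in the gas phase. Its counterpart for the product is a reaction energy that comes to -20.5 kcal/mol in electronic energy between the reactant and the product, each at its lowest located minimum at B3LYP/6-31G(d)//B3LYP-D3(BJ)/def2-SVP in the gas phase. Set against the level of the geometries, from B3LYP-D3(BJ)/def2-SVP to B3LYP/6-31G(d)//B3LYP-D3(BJ)/def2-SVP the barrier, counted from the reactant at its lowest located minimum, rises by 1.2 kcal/mol; both barriers are in electronic energy in the gas phase. The second of the pair yields a 24.1 kcal/mol barrier in electronic energy above the reactant at its lowest located minimum at B3LYP-D3(BJ)/6-31G(d)//B3LYP-D3(BJ)/def2-SVP in the gas phase. Its counterpart for the product is a reaction energy that comes to -21.5 kcal/mol in electronic energy between the reactant and the product, each at its lowest located minimum at B3LYP-D3(BJ)/6-31G(d)//B3LYP-D3(BJ)/def2-SVP in the gas phase. For this pair of levels, from B3LYP-D3(BJ)/def2-SVP to B3LYP-D3(BJ)/6-31G(d)//B3LYP-D3(BJ)/def2-SVP the barrier, counted from the reactant at its lowest located minimum, moves by 0.7 kcal/mol: the two values count as about the same; both barriers are in electronic energy in the gas phase.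

The last two levels share a different basis set. One of them places the saddle point at a 27.7 kcal/mol barrier in electronic energy above the reactant at its lowest located minimum at M06-2X/def2-TZVP//B3LYP-D3(BJ)/def2-SVP in the gas phase. The product comes with a reaction energy that comes to -23.7 kcal/mol in electronic energy between the reactant and the product, each at its lowest located minimum at M06-2X/def2-TZVP//B3LYP-D3(BJ)/def2-SVP in the gas phase. Here, from B3LYP-D3(BJ)/def2-SVP to M06-2X/def2-TZVP//B3LYP-D3(BJ)/def2-SVP the barrier, counted from the reactant at its lowest located minimum, rises by 2.9 kcal/mol; both barriers are in electronic energy in the gas phase. The remaining level gives a 25.7 kcal/mol barrier in electronic energy above the reactant at its lowest located minimum at ωB97M-V/def2-TZVP//B3LYP-D3(BJ)/def2-SVP in the gas phase. Beside it stands a reaction energy that comes to -27.2 kcal/mol in electronic energy between the reactant and the product, each at its lowest located minimum at ωB97M-V/def2-TZVP//B3LYP-D3(BJ)/def2-SVP in the gas phase. For the final pairing, from B3LYP-D3(BJ)/def2-SVP to ωB97M-V/def2-TZVP//B3LYP-D3(BJ)/def2-SVP the barrier, counted from the reactant at its lowest located minimum, moves by 0.9 kcal/mol: the two values count as about the same; both barriers are in electronic energy in the gas phase.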